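`C[C:5]#[CH:4].Fc1ccccc1[S:8][OH:6]`

I start with what sits on the reacting atoms. C5 carries a methyl group and is joined by a triple bond to C4, and C4 holds the terminal hydrogen. S8 carries a benzene ring, with fluorine on the ring carbon next to the one bonded to sulfur. S8 also carries O6, and O6 holds H6. The reaction as drawn is `C[C:5]#[CH:4].Fc1ccccc1[S:8][OH:6]>>C[C:5](=[CH2:4])[S@:8](c1ccccc1F)=[O:6]`. The step drawn here, read from left to right, is a syn addition of a sulfenic acid to an alkyne over five centres, giving the vinyl sulfoxide.

I read the bonds off the two sides. H6 leaves O6 and lands on C4, so O6-H6 breaks and C4-H6 forms. C5-S8 forms in the same step. On the right, C5 bears the methyl group and the sulfur, C4-C5 is drawn as a double bond, and S8-O6 has gone from a single to a double bond.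

My structures come from B3LYP-D3(BJ)/def2-SVP in the gas phase. The saddle point and the minima on both sides were optimised there, and every other level I take up is a single point on them. How high is the barrier? What is the reaction energy? How far do these numbers differ from level to level?

Unless the sentence names something else, read every energy as electronic energy at B3LYP-D3(BJ)/def2-SVP in the gas phase and every barrier as measured from the separated molecules. The calculation has a barrier that comes to 6.6 kcal/mol above the separated molecules, in electronic energy at B3LYP-D3(BJ)/def2-SVP in the gas phase. For the step from end to end I get a reaction energy that comes to -24.8 kcal/mol between the separate, relaxed molecules of the two sides, in electronic energy at B3LYP-D3(BJ)/def2-SVP in the gas phase.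

Now I take away the dispersion term and keep the basis set. That leaves a barrier that comes to 13.4 kcal/mol above the separated molecules, in electronic energy at B3LYP/def2-SVP//B3LYP-D3(BJ)/def2-SVP in the gas phase. The two sides now stand apart by a reaction energy that comes to -17.2 kcal/mol between the separate, relaxed molecules of the two sides, in electronic energy at B3LYP/def2-SVP//B3LYP-D3(BJ)/def2-SVP in the gas phase. At B3LYP-D3(BJ)/def2-SVP, in electronic energy, the D3(BJ) dispersion term lowers the barrier, counted from the separated molecules, by 6.8 kcal/mol.

Next I restore the dispersion term and change the basis set. Here I have a barrier that comes to 5.7 kcal/mol above the separated molecules, in electronic energy at B3LYP-D3(BJ)/6-31G(d)//B3LYP-D3(BJ)/def2-SVP in the gas phase. The same level brings a reaction energy that comes to -30.8 kcal/mol between the separate, relaxed molecules of the two sides, in electronic energy at B3LYP-D3(BJ)/6-31G(d)//B3LYP-D3(BJ)/def2-SVP in the gas phase. From B3LYP-D3(BJ)/def2-SVP to B3LYP-D3(BJ)/6-31G(d)//B3LYP-D3(BJ)/def2-SVP the barrier, counted from the separated molecules, moves by 0.9 kcal/mol: the two values count as about the same; both barriers are in electronic energy in the gas phase.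

Now I leave that functional and that basis set behind together. The step shows a barrier that comes to 14.2 kcal/mol above the separated molecules, in electronic energy at M06-2X/def2-TZVP//B3LYP-D3(BJ)/def2-SVP in the gas phase. Its two sides are separated by a reaction energy that comes to -25.4 kcal/mol between the separate, relaxed molecules of the two sides, in electronic energy at M06-2X/def2-TZVP//B3LYP-D3(BJ)/def2-SVP in the gas phase. From B3LYP-D3(BJ)/def2-SVP to M06-2X/def2-TZVP//B3LYP-D3(BJ)/def2-SVP the barrier, counted from the separated molecules, rises by 7.6 kcal/mol; both barriers are in electronic energy in the gas phase.

Another level, with its own dispersion term. I write down a barrier that comes to 5.7 kcal/mol above the separated molecules, in electronic energy at PBE0-D3(BJ)/def2-TZVP//B3LYP-D3(BJ)/def2-SVP in the gas phase. Beside it goes a reaction energy that comes to -34.8 kcal/mol between the separate, relaxed molecules of the two sides, in electronic energy at PBE0-D3(BJ)/def2-TZVP//B3LYP-D3(BJ)/def2-SVP in the gas phase. From B3LYP-D3(BJ)/def2-SVP to PBE0-D3(BJ)/def2-TZVP//B3LYP-D3(BJ)/def2-SVP the barrier, counted from the separated molecules, moves by 0.9 kcal/mol: the two values count as about the same; both barriers are in electronic energy in the gas phase.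

One level remains, and it returns to the basis set I began with. It carries a barrier that comes to 11.8 kcal/mol above the separated molecules, in electronic energy at ωB97X-D/def2-SVP//B3LYP-D3(BJ)/def2-SVP in the gas phase. I note a reaction energy that comes to -23.9 kcal/mol between the separate, relaxed molecules of the two sides, in electronic energy at ωB97X-D/def2-SVP//B3LYP-D3(BJ)/def2-SVP in the gas phase. From B3LYP-D3(BJ)/def2-SVP to ωB97X-D/def2-SVP//B3LYP-D3(BJ)/def2-SVP the barrier, counted from the separated molecules, rises by 5.2 kcal/mol; both barriers are in electronic energy in the gas phase.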